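Which bonds are made and lost in `[BH3-:1][NH3+:4].C[C:9](C)=[N:7]c1cccc(C#N)c1>>[BH2:1][NH2:4].C[CH:9](C)[NH:7]c1cccc(C#N)c1`, and what margin belongs on a further step of its class?

In the amine borane `[BH3-:1][NH3+:4]`, B1 carries a formal negative charge and three hydrogens, H1 among them, while N4 carries a formal positive charge and three hydrogens, H4 among them. In the imine `C[C:9](C)=[N:7]c1cccc(C#N)c1`, C9 bears two methyl groups and is double-bonded to N7, and N7 bears a benzene ring with a cyano group meta to the nitrogen.

The step drawn here, read from left to right, is a transfer of two hydrogens from an amine borane to an imine.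

Two molecules stand on the product side. In `[BH2:1][NH2:4]`, B1 and N4 each hold two hydrogens, and the formal charges of the left side are gone. The other product, `C[CH:9](C)[NH:7]c1cccc(C#N)c1`, is an amine: C9 now has four single bonds, to the former H1, to N7 and to the two methyl carbons, and N7 has three, to the former H4, to C9 and to the ring carbon. H1 passes from B1 to C9: B1-H1 breaks and H1-C9 forms. H4 passes from N4 to N7: H4-N4 breaks and H4-N7 forms. C9-N7 drops to a single bond.

All energies are electronic energies in the gas phase; a reaction energy is the difference between the separate, relaxed molecules of the two sides; both levels are run on one set of geometries, from B3LYP-D3(BJ)/def2-SVP. At B3LYP-D3(BJ)/def2-SVP this step's reaction energy is -29.6 kcal/mol; at B3LYP-D3(BJ)/def2-TZVP it is -27.9 kcal/mol; the shift is +1.7 kcal/mol. Within the class, over 127 counted steps, the shift has its median at +1.1 kcal/mol; +0.5 kcal/mol to +1.8 kcal/mol holds eight of ten; this step is among those counted and lies inside that span. With a further step of this class in hand, the reaction energy at B3LYP-D3(BJ)/def2-TZVP is estimated as the one at B3LYP-D3(BJ)/def2-SVP plus 1.1 kcal/mol, give or take 0.7 kcal/mol, as far as that span reaches from the median; what the margin covers is the shift's spread among the counted steps, not the error of either level. On this step: -29.6 kcal/mol plus 1.1 kcal/mol gives -28.5 kcal/mol; at B3LYP-D3(BJ)/def2-TZVP the calculation gives -27.9 kcal/mol; the difference, 0.6 kcal/mol, is inside the margin.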